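How high is the barrier of this step, and how far does that number differ from one level of theory to the next?

Let us begin with the ring of atoms in which the bonds change, and for that we need the reaction as drawn: `N#C[C:4]#[N+:9][O-:3].C/[CH:6]=[N:1]/c1ccccc1>>C[C@H:6]1[O:3][N:9]=[C:4](C#N)[N:1]1c1ccccc1`. At the saddle point the reacting atoms C4, N9, O3, C6 and N1 form a ring of five. As drawn, from left to right, this step is a 1,3-dipolar cycloaddition of a nitrile oxide to an imine.

Read the left side slowly. In `N#C[C:4]#[N+:9][O-:3]` a chain runs from C4 through N9 to O3, with a cyano group on C4, a formal positive charge on N9 and a formal negative charge on O3. In `C/[CH:6]=[N:1]/c1ccccc1` C6 carries a methyl group, N1 carries a phenyl ring, and those two atoms are joined by a double bond. Now look across to the right side. Two bonds form: C4-N1 and O3-C6. N1-C6 drops to a single bond. C4-N9 is drawn triple on the left and double on the right.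

All of that comes from the drawing, and energies need a calculation. The saddle point and the minima on both sides were optimised at B3LYP-D3(BJ)/def2-SVP. Every other level you meet below is a single point on those geometries. Two questions stand open. How high does the saddle point lie? And how much does that height change when the level changes?

One convention comes before any energy: the level is B3LYP-D3(BJ)/def2-SVP in the gas phase, the energies are given in electronic energy and a barrier is counted from the separated molecules, unless something else is named. The calculation gives a barrier of 5.9 kcal/mol in electronic energy above the separated molecules at B3LYP-D3(BJ)/def2-SVP in the gas phase. The step as a whole comes with a -36.8 kcal/mol reaction energy in electronic energy between the separate, relaxed molecules of the two sides at B3LYP-D3(BJ)/def2-SVP in the gas phase.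

Now the other levels, one functional after another. Let us start with the level that keeps the basis set of the geometry's own level. Here we find a barrier of 6.4 kcal/mol in electronic energy above the separated molecules at PBE0-D3(BJ)/def2-SVP//B3LYP-D3(BJ)/def2-SVP in the gas phase. Beside that barrier stands a -43.2 kcal/mol reaction energy in electronic energy between the separate, relaxed molecules of the two sides at PBE0-D3(BJ)/def2-SVP//B3LYP-D3(BJ)/def2-SVP in the gas phase. Going from B3LYP-D3(BJ)/def2-SVP to PBE0-D3(BJ)/def2-SVP//B3LYP-D3(BJ)/def2-SVP, in electronic energy in the gas phase, moves the barrier, counted from the separated molecules, by 0.5 kcal/mol: the two values count as about the same.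

Three levels remain, and they use other basis sets. Take them one at a time. The step now has a barrier of 11.5 kcal/mol in electronic energy above the separated molecules at M06-2X/def2-TZVP//B3LYP-D3(BJ)/def2-SVP in the gas phase. Its two sides are separated by a -41.6 kcal/mol reaction energy in electronic energy between the separate, relaxed molecules of the two sides at M06-2X/def2-TZVP//B3LYP-D3(BJ)/def2-SVP in the gas phase. Going from B3LYP-D3(BJ)/def2-SVP to M06-2X/def2-TZVP//B3LYP-D3(BJ)/def2-SVP, in electronic energy in the gas phase, raises the barrier, counted from the separated molecules, by 5.6 kcal/mol.

The same questions go to the remaining pair in turn. For the step we now have a barrier of 8.6 kcal/mol in electronic energy above the separated molecules at ωB97M-V/def2-TZVP//B3LYP-D3(BJ)/def2-SVP in the gas phase. Alongside it comes a -44.6 kcal/mol reaction energy in electronic energy between the separate, relaxed molecules of the two sides at ωB97M-V/def2-TZVP//B3LYP-D3(BJ)/def2-SVP in the gas phase. Going from B3LYP-D3(BJ)/def2-SVP to ωB97M-V/def2-TZVP//B3LYP-D3(BJ)/def2-SVP, in electronic energy in the gas phase, raises the barrier, counted from the separated molecules, by 2.7 kcal/mol.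

The last level brings a barrier of 8.9 kcal/mol in electronic energy above the separated molecules at ωB97X-D/6-311+G(d,p)//B3LYP-D3(BJ)/def2-SVP in the gas phase. With that barrier goes a -40.9 kcal/mol reaction energy in electronic energy between the separate, relaxed molecules of the two sides at ωB97X-D/6-311+G(d,p)//B3LYP-D3(BJ)/def2-SVP in the gas phase. Going from B3LYP-D3(BJ)/def2-SVP to ωB97X-D/6-311+G(d,p)//B3LYP-D3(BJ)/def2-SVP, in electronic energy in the gas phase, raises the barrier, counted from the separated molecules, by 3.0 kcal/mol.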